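Let's start with what you can see in the drawing: `Br[C:2]#[N+:4][O-:6].C/[CH:1]=[CH:5]\c1cccc(Cl)c1>>C[C@H:1]1[O:6][N:4]=[C:2](Br)[C@H:5]1c1cccc(Cl)c1`. On the left, a bromine atom sits on C2, and next to C2 stands N4, which carries O6. N4 has a formal positive charge and O6 a formal negative one. In the other molecule, C1 carries a methyl group and C5 carries a phenyl ring with a chlorine atom in the meta position. Which bonds must form? Two: C2-C5 and O6-C1. C5-C1 drops to a single bond, and C2-N4 drops from a triple to a double bond. On the right, the bromine atom is still on C2, and C1, O6, N4, C2 and C5 are now linked in a ring.

The step drawn here, read from left to right, is a 1,3-dipolar cycloaddition of a nitrile oxide to an alkene.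

Where does the calculation come in? The saddle point and the minima on both sides were optimised at B3LYP-D3(BJ)/def2-SVP, and at the saddle point the reacting atoms form a ring of five atoms. Every other level here is a single-point energy on those structures. So you have two open questions. How high is the barrier at each level? And what is the reaction energy at each?

The setting, unless another is named: electronic energy, B3LYP-D3(BJ)/def2-SVP, the gas phase, with a barrier measured from the separated molecules. The climb to the saddle point comes out as a barrier of 5.1 kcal/mol at B3LYP-D3(BJ)/def2-SVP in the gas phase, in electronic energy, above the separated molecules. For the whole step, the calculation finds a reaction energy of -51.1 kcal/mol at B3LYP-D3(BJ)/def2-SVP in the gas phase, in electronic energy, between the separate, relaxed molecules of the two sides.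

What does the dispersion term contribute? At B3LYP-D3(BJ)/def2-SVP, in electronic energy, the D3(BJ) dispersion term lowers the barrier, counted from the separated molecules, by 8.9 kcal/mol. Take that term away and you arrive at a barrier of 14.0 kcal/mol at B3LYP/def2-SVP//B3LYP-D3(BJ)/def2-SVP in the gas phase, in electronic energy, above the separated molecules. The same level has a reaction energy of -42.9 kcal/mol at B3LYP/def2-SVP//B3LYP-D3(BJ)/def2-SVP in the gas phase, in electronic energy, between the separate, relaxed molecules of the two sides.

Now let's turn to a second functional and leave the basis set as it was. What comes out? This level returns a barrier of 6.0 kcal/mol at PBE0-D3(BJ)/def2-SVP//B3LYP-D3(BJ)/def2-SVP in the gas phase, in electronic energy, above the separated molecules. With B3LYP-D3(BJ)/def2-SVP as the reference, PBE0-D3(BJ)/def2-SVP//B3LYP-D3(BJ)/def2-SVP moves the barrier, counted from the separated molecules, by no more than 0.9 kcal/mol, in electronic energy in the gas phase: the two values count as about the same. For the step as a whole, you get a reaction energy of -57.2 kcal/mol at PBE0-D3(BJ)/def2-SVP//B3LYP-D3(BJ)/def2-SVP in the gas phase, in electronic energy, between the separate, relaxed molecules of the two sides.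

Next, keep that functional and change the basis set. You now have a barrier of 7.8 kcal/mol at PBE0-D3(BJ)/def2-TZVP//B3LYP-D3(BJ)/def2-SVP in the gas phase, in electronic energy, above the separated molecules. With B3LYP-D3(BJ)/def2-SVP as the reference, PBE0-D3(BJ)/def2-TZVP//B3LYP-D3(BJ)/def2-SVP gives a barrier, counted from the separated molecules, that is 2.7 kcal/mol higher, in electronic energy in the gas phase. The step itself comes to a reaction energy of -55.5 kcal/mol at PBE0-D3(BJ)/def2-TZVP//B3LYP-D3(BJ)/def2-SVP in the gas phase, in electronic energy, between the separate, relaxed molecules of the two sides.

Two further functionals remain, both with that same basis set. What about the one with the non-local term in its name? Here you find a barrier of 10.0 kcal/mol at ωB97M-V/def2-TZVP//B3LYP-D3(BJ)/def2-SVP in the gas phase, in electronic energy, above the separated molecules. With B3LYP-D3(BJ)/def2-SVP as the reference, ωB97M-V/def2-TZVP//B3LYP-D3(BJ)/def2-SVP gives a barrier, counted from the separated molecules, that is 4.9 kcal/mol higher, in electronic energy in the gas phase. Its value for the step is a reaction energy of -59.2 kcal/mol at ωB97M-V/def2-TZVP//B3LYP-D3(BJ)/def2-SVP in the gas phase, in electronic energy, between the separate, relaxed molecules of the two sides.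

And the last one? The saddle point stands at a barrier of 12.4 kcal/mol at ωB97X-D/def2-TZVP//B3LYP-D3(BJ)/def2-SVP in the gas phase, in electronic energy, above the separated molecules. The step comes to a reaction energy of -53.7 kcal/mol at ωB97X-D/def2-TZVP//B3LYP-D3(BJ)/def2-SVP in the gas phase, in electronic energy, between the separate, relaxed molecules of the two sides. With B3LYP-D3(BJ)/def2-SVP as the reference, ωB97X-D/def2-TZVP//B3LYP-D3(BJ)/def2-SVP gives a barrier, counted from the separated molecules, that is 7.3 kcal/mol higher, in electronic energy in the gas phase.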